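The bonds that have to be made and broken stand in the labelled reaction `C[C:2](C)=[C:5](C)C[C:3](=O)[OH:4]>>C[C:2]1(C)[C:3](=O)C[C:5]1(C)[OH:4]`. A class here gathers steps in which the same bonds change; in this step a carbon-carbon bond forms, a carbon-oxygen bond forms, a carbon-oxygen bond breaks and a carbon-carbon double bond becomes a single bond; its fellow members are steps that start from one molecule, from a public data set, recomputed here. In the steps of one class the same bonds change and the same ones share an atom; the members have at most 10 non-hydrogen atoms. C3-O4 breaks and C5-O4 forms, the hydroxyl group passing from C3 to C5; C3-C2 forms, and C5-C2 drops to a single bond. The reactant is an open-chain carboxylic acid of seven carbon atoms and two oxygen atoms, with one carbon-carbon double bond, C5-C2. C3 is the carboxyl carbon: it bears the carbonyl oxygen, the hydroxyl oxygen O4 and a methylene group. That methylene group links C3 to C5, and C5 also bears one methyl group. C2, at the other end of the double bond, bears two methyl groups. At the saddle point the reacting atoms C2, C3, O4 and C5 form a ring of four atoms. The product is an isomer of the acid, a cyclobutanone. Its new four-membered carbon ring holds C2, C3, C5 and the methylene carbon. C3 is now a ketone carbon, C5 a tertiary alcohol carbon bearing O4, and C2 a quaternary carbon bonded to both C3 and C5. Electronic energies in the gas phase, barriers from the minimum at the reactant end of the path; both levels on geometries from B3LYP-D3(BJ)/def2-SVP. 92.9 kcal/mol at B3LYP/def2-SVP, 92.3 kcal/mol at B3LYP-D3(BJ)/def2-SVP: this step's barrier moves by -0.6 kcal/mol between the two. The class's own record, 125 steps computed alike: a median move of -0.6 kcal/mol, eight of ten from -1.5 kcal/mol to +0.1 kcal/mol: this step lies inside that span. The class moves by -0.6 kcal/mol in the median, by less than its allowance; on a single step the median may help or not; what carries over to a next step computed alike is the barrier at B3LYP/def2-SVP plus the class's median, with an allowance of 0.9 kcal/mol, as an estimate of the barrier at B3LYP-D3(BJ)/def2-SVP: the sum lay that near in eight of ten or more of the steps counted. For this step the sum of 92.9 kcal/mol and the median is 92.3 kcal/mol; the barrier at B3LYP-D3(BJ)/def2-SVP is 92.3 kcal/mol, 0.0 kcal/mol away, within the allowance; without the median the distance is 0.6 kcal/mol. This step is itself among the 125 steps counted.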